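Which bonds have to be made and broken in `[N-:4]=[N+:5]=[O:7].O=C(OCc1ccccc1)[CH:3]=[CH2:6]>>O=C(OCc1ccccc1)[C@H:3]1[N:4]=[N:5][O:7][CH2:6]1`? Two bonds form, O7-C6 and N4-C3. No bond breaks outright: O7-N5 drops to a single bond and C6-C3 drops to a single bond.

Now read the left side with me. There you see nitrous oxide, a chain of three atoms, with N4 joined to N5 and N5 joined to O7. As drawn, N4 carries a formal negative charge, N5 a formal positive charge and O7 none. Beside it stands benzyl acrylate. C6 is the methylene end of its carbon-carbon double bond, and C3 is the carbon that carries the ester group and one hydrogen.

Which end of the chain meets which carbon? Follow the labels. N4 ends up bonded to C3, the carbon with the ester group, and O7 ends up bonded to C6, the methylene end. The two ends of the chain bridge the two alkene carbons, so a ring closes.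

What does the product look like? Walk round it: C3, N4, N5, O7, C6 and back to C3, a ring of five atoms as drawn. N4 and N5 are double-bonded in that ring, and O7 is single-bonded to N5 and to C6. The formal charges of the left side are gone, and the product is drawn neutral at every atom. C3 now has four different neighbours: its hydrogen, the ester carbon, N4 and C6. The drawing fixes its configuration.

How many steps do you need? Here, one: O7-C6 and N4-C3 form in the same step, through one saddle point. At that saddle point the reacting atoms form a ring of five atoms, and the ester carbonyl group is s-cis to the reacting C6-C3 double bond. The ester group stays as drawn on both sides.

So what does the climb to that saddle point cost?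

Each number in a solvent rests on single points at the gas-phase geometries, in electronic energy at B3LYP-D3(BJ)/def2-SVP, and is set against the gas phase; the barrier is counted from the complex of the two partners; up to 0.5 kcal/mol counts as about the same.

For this step the calculation finds a barrier of 29.1 kcal/mol in the gas phase.

The benzyl group stays on its ester oxygen throughout the step.

With the conductor-like model, acetonitrile lowers the barrier by 0.6 kcal/mol; toluene lowers it by 0.3 kcal/mol: the second counts as about the same as in the gas phase.

With SMD, acetonitrile lowers the barrier by 1.3 kcal/mol; toluene lowers it by 0.7 kcal/mol.

C6 keeps its two hydrogens in the product as drawn, and C3 keeps its one.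

The two continuum models part most for acetonitrile: SMD gives a barrier 0.7 kcal/mol lower than the conductor-like model.

Charges are IAO charges.

The labelled atoms are N4, N5 and O7 of the three-atom chain and C3 and C6 of the carbon-carbon double bond, and at them O7-C6 forms, N4-C3 forms, O7-N5 drops to a single bond and C6-C3 drops to a single bond.

At the transition state the labelled atoms bear 0.29 e less charge, signs aside, than at the reactant end of the path.

In every 100 steps computed alike whose labelled atoms bear over 0.10 e less charge, signs aside, at the transition state, acetonitrile in the conductor-like model lowers the barrier in 31, raises it in 34 and leaves it about the same in 35: this step belongs to the 31 with the lower barrier; in SMD acetonitrile lowers this step's barrier.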